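How high is the barrier when an acetyl group passes from a pyridinium nitrogen to a hydroxyl oxygen? I write the step out: `C1(n2c3cc(c(F)cc3c(=O)c(c2)C(O)=O)N2C[C@@H]([C@H]2C)[OH:6])CC1.c1[n+:2](ccc(N(C)C)c1)[C:9](=O)C.[O-:5]C(=O)C>>[O:6]([C:9](=O)C)[C@H]1CN(c2c(F)cc3c(c(cn(c3c2)C2CC2)C(=O)O)=O)[C@@H]1C.C([OH:5])(C)=O.[n:2]1ccc(cc1)N(C)C`

The change drawn is an acyl transfer from an acyl pyridinium ion to an alcohol, with a carboxylate taking the proton.

I read the drawing atom by atom. O6 is the hydroxyl oxygen of the substrate, and it carries H6. The carbon bearing O6 has a methyl-bearing carbon as one neighbour. That ring has four atoms, one of them nitrogen. The ring nitrogen is bonded to an aromatic ring that also bears a fluorine. The substrate has a carboxylic acid group as well, and that group stands unchanged in the product.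

Now the other partners. C9 is the carbonyl carbon of the acetyl group. It is bonded to N2, the ring nitrogen of the acetyl dimethylaminopyridinium, and N2 bears the formal positive charge. The dimethylamino group is para to N2. O5 is an oxygen of the acetate and bears the formal negative charge.

I list the changes. At C9, O6-C9 forms and C9-N2 breaks. At H6, H6-O5 forms and O6-H6 breaks. In the products the acetyl group is on O6, and N2 carries no charge.

Three questions follow from that. How long are O6-C9 and C9-N2 in the transition state? Where does H6 stand between O6 and O5? Which bonds have changed most there?

I fix the reactant. The breaking bonds there are C9-N2 at 1.47 Å at the path's start and O6-H6 at 1.00 Å at the reactant end.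

Now the saddle point. The optimised structure has O6-C9 of length 1.96 Å and H6-O5 at 1.07 Å and C9-N2 at 1.53 Å and O6-H6 at 1.41 Å at the transition state.

I set the products beside it. The new bonds are O6-C9 at 1.34 Å at the product end of the path and H6-O5 at 0.99 Å at the product end.

Lengths alone leave my third question open. For that question, Wiberg bond orders stem from GFN2-xTB. The forming bonds are O6-C9 with a bond order of 0.31 at the saddle point and H6-O5 with a bond order of 0.63. The breaking bonds are C9-N2 with a bond order of 0.82 and O6-H6 with a bond order of 0.20.

I return to my opening question. Gas-phase electronic energy is meant, counted from the starting minimum; in that minimum the molecules lie together as a single complex. The source of both geometries and energies is a neural network potential named OrbMol v2. The potential mimics ωB97M-V/def2-TZVPD. A small network taught on similar steps at the potential's target DFT level corrected each electronic energy. This step carries an activation barrier of 9.2 kcal/mol. The start is one located arrangement of the partners, in one conformer, which need not be the lowest.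

And where does the step finish? The computation gives a -15.9 kcal/mol reaction energy from the first minimum to the last, where the products lie together as one complex. Electronic energies hold no zero-point energy, while a hydrogen moves in this step. The drawing leaves out a hydrogen bond from the former H6 to a carbonyl oxygen (one bond from C9), present at the end. At the end of this path the pyridine has left the carbon; a shallow tetrahedral adduct on the way is not ruled out at the reference level.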